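`C=[C:8](O)[C:9](C)([OH:7])[CH:5]=[CH2:3]>>C=[C:8](O)[CH:5]([CH3:3])[C:9](C)=[O:7]` The reactant as drawn is a tertiary alcohol whose carbinol carbon carries a methyl group, a vinyl group and an enol unit; the product is a methyl ketone. Two bonds form, C3-H7 and C8-C5, and two bonds break, O7-H7 and C9-C8. The reacting atoms form a ring of six atoms at the transition state.

The IAO charges on the named atoms, at B3LYP-D3(BJ)/def2-SVP, in e, each at the reactant end of the path, at the transition state and at the product end: H7 0.34, 0.22, 0.14; O7 -0.52, -0.63, -0.39; C9 0.21, 0.23, 0.39; C8 0.20, 0.20, 0.21; C5 -0.14, 0.03, -0.16; C3 -0.29, -0.42, -0.38. C5 is the inner carbon of the vinyl group, joined to the carbinol carbon, and O7 is the oxygen of the tertiary hydroxyl group; of the three places it is at the transition state that C5 is most positive: by 0.17 e against the reactant end of the path, by 0.19 e against the product end; of the three places it is at the transition state that O7 is most negative: by 0.11 e against the reactant end of the path, by 0.24 e against the product end. C3 is the terminal methylene carbon of the vinyl group and H7 is the hydroxyl hydrogen that it receives; among the named atoms C3 and H7 have become more negative on the way to the transition state, by 0.13 e and 0.12 e, more than any other.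

The Wiberg bond orders (IAO basis, at B3LYP-D3(BJ)/def2-SVP) of the bonds that change, again at the reactant end of the path, the transition state and the product end: C3-H7 0.00, 0.64, 0.96; C8-C5 0.01, 0.15, 0.98; O7-H7 0.86, 0.24, 0.00; C9-C8 0.95, 0.80, 0.02; C9-O7 0.97, 1.17, 1.88; C5-C3 1.97, 1.37, 1.01. O7-H7 is the bond of the hydroxyl group, and C8-C5 joins the enol carbon to the inner vinyl carbon; among the bonds that form or break the one furthest along at the transition state is O7-H7, which breaks, at 73% of its change in bond order; the one least far along is C8-C5, which forms, at 15%. A synchronicity of 1 would mean that the bonds that form or break (C3-H7, C8-C5, O7-H7 and C9-C8) have all gone through the same share of their change in bond order at the transition state; it is 0.57, and the bonds that only change their order are not counted in it. Added up over the changing bonds that end at one atom, the Wiberg orders at the reactant end of the path, at the transition state and at the product end come to: C5 (C8-C5 and C5-C3): 1.98, 1.52, 1.99, lowest at the transition state; O7 (O7-H7 and C9-O7): 1.83, 1.41, 1.88, lowest at the transition state; C3 (C3-H7 and C5-C3): 1.97, 2.01, 1.97, the same within 0.10 at all three; H7 (C3-H7 and O7-H7): 0.86, 0.88, 0.96, at the transition state neither lowest nor highest by as much as 0.10. Of every 100 labelled carbon and hydrogen atoms, in the steps computed for this set as this one was, that have two or more changing bonds and are more positive at the transition state than at either end of the path, the sum of these bonds' orders is lowest at the transition state, by 0.10 or more against both ends, in 84, neither lowest nor highest by that much in 15, and highest in 1; C5 is one of the 84 with the lowest sum at the transition state. For the passage of H7 to the vinyl terminus and of the enol unit to C5 in the same step, the calculation gives a barrier in electronic energy above the minimum at the reactant end of the path at ωB97M-V/def2-TZVP//B3LYP-D3(BJ)/def2-SVP in the gas phase that comes to 69.3 kcal/mol.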